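`CC(C)(c1ccco1)[C:9]#[CH:2].C[BH:1]C>>CC(C)(c1ccco1)[C:9](=[CH2:2])[B:1](C)C`

`CCC(C)(C)[C:9]#[CH:2].C[BH:1]C>>CCC(C)(C)[C:9](=[CH2:2])[B:1](C)C`

Taken from left to right as drawn, each of the two reactions is a hydroboration of an alkyne by a free monomeric borane, boron and hydrogen adding to one side over four centres.

Both the 2-furyl member and the ethyl member start from the same borane, dimethylborane, with hydrogen H1 on boron B1. Its partner on the left-hand side is in each case a terminal alkyne, whose triple bond joins the inner carbon C9 to the end carbon C2. C9 is bonded to a quaternary carbon that bears two methyl groups and the one group that differs. On the right-hand side of each reaction stands a single molecule, an alkenylborane, with B1 on C9 and with C2 as a methylene end that carries the former H1. Two bonds are there that the left-hand side lacks: C9-B1 and C2-H1. B1-H1 is gone. C9-C2, triple on the left-hand side, is double on the right-hand side. In the 2-furyl member the group that differs is a five-membered ring holding one oxygen, bonded through the ring carbon beside that oxygen; in the ethyl member it is an ethyl group. On both sides of both reactions this group stands on the quaternary carbon, next to C9.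

One definition serves both members: right-hand side less left-hand side, taken between the separate, relaxed molecules of the two sides; the level B3LYP-D3(BJ)/def2-SVP and the gas phase are common to the four reaction energies; the four numbers rest on the structures optimised at B3LYP-D3(BJ)/def2-SVP, on which the harmonic frequencies are computed at the same level; a difference of 1.0 kcal/mol or less is too close to call; above that, the lower reaction energy is the more negative or less positive one; each free energy is that of ideal gases at 1 atm and 298.15 K; both reactions join two molecules into one; the entropy lost with the free motion of two molecules enters only the free energy, with a plus sign.

Taken in electronic energy, the reaction energy is -51.7 kcal/mol in the 2-furyl member's case and -47.7 kcal/mol in the ethyl member's: the 2-furyl member is lower in reaction energy by 4.0 kcal/mol.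

The reaction energies in free energy are -35.1 kcal/mol (the 2-furyl member) and -31.8 kcal/mol (the ethyl member): a difference of 3.3 kcal/mol, and the 2-furyl member lies lower.

On paper, the ethyl member's reaction forwards and the 2-furyl member's backwards add up to an exchange, whose energy is the ethyl member's reaction energy less the 2-furyl member's.

Between electronic energy and free energy the shifts in reaction energy are +16.6 kcal/mol for the 2-furyl member, +15.9 kcal/mol for the ethyl member; the difference reads +4.0 kcal/mol in electronic energy and +3.3 kcal/mol in free energy and so changes by 0.7 kcal/mol.

For this class the count runs over 90 pairs, which draw on 68 reactions: signs aside, the median is 15.7 kcal/mol for a reaction energy's shift and 0.4 kcal/mol for a difference's change, and 0.8 kcal/mol bounds the change in eight pairs out of ten; a lower member is named in electronic energy in 57 pairs; in free energy that member stays lower in 54, gives way in none, and the call is too close in 3; this pair was itself counted for the class.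

For a pair of the class that was not counted, the difference in free energy can be put equal to the one in electronic energy, a rule that is off by 0.8 kcal/mol or less eight times out of ten; in 54 of the 57 ranked pairs the lower member stays the same; for a single reaction energy the median shift is 15.7 kcal/mol: at least twice a difference's 0.4 kcal/mol; the accuracy of the harmonic treatment is not what these counts test.

This pair: a change of 0.7 kcal/mol in the difference, within the 0.8 kcal/mol that covers eight pairs in ten; in electronic energy as in free energy, the lower reaction energy belongs to the 2-furyl member.

How often such an estimate holds was counted on some computed cases of the class; for further cases it may hold less often.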